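Let me work this through. I begin with what the forecaster could see: the structures and the bonds that change. It saw no number of the calculation.

Here is the step as drawn: `c1cc2c(C(=O)N(CCOC(N(C(=O)c3cccn[c:5]3[Cl:2])c3ccc(cc3)Cl)=S)C2=O)cc1.c1ccc[c:6]([O-:8])c1>>c1cc(C(=O)N(C(OCCN2C(c3c(cccc3)C2=O)=O)=S)c2ccc(Cl)cc2)[c:5]([O:8][c:6]2ccccc2)nc1.[Cl-:2]`.

As drawn, the step is an attack by an anionic nucleophile at a halogen-bearing aromatic carbon.

I read the drawing. C5 belongs to the pyridine ring and bears Cl2. O8 carries the negative charge of the phenoxide. C5-O8 forms. C5-Cl2 breaks. Chloride leaves. I commit to that reading and turn to the reasoning.

The forecaster reasoned that the ring nitrogen beside C5 could take up negative charge. It expected the neighbouring acyl group to withdraw further. The forecaster thought part of the anion's binding to the substrate would be lost at C5. It expected the ring to suffer disruption as well. It judged that good charge delocalisation at the transition state would offset these costs. To the forecaster, a delocalised anion was a less aggressive nucleophile than a small alkoxide. It guessed the barrier from that balance. The forecaster pictured the oxygen largely bonded at the transition state. It expected C5-O8 to be clearly longer than a finished aryl ether bond. It expected C5-Cl2 to be only moderately stretched.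

Now the calculation.

Coordinates and energies are those of the neural network potential OrbMol v2.

Counting starts at the partners' complex, in gas-phase electronic energy.

How high is the climb? The computation returns a barrier of 25.9 kcal/mol. The start is one located arrangement of the partners, in one conformer, which need not be the lowest.

The blind forecast of 14.0 kcal/mol for the barrier lay 11.9 kcal/mol too low.

For the whole step, I note a reaction energy of -13.1 kcal/mol, from the first minimum to the last, with the products together as one complex.

Next come the bonds, and I fix the terms for them.

GFN2-xTB yielded the Wiberg bond orders and the charges.

I take the forming bond now. The computed saddle point has a C5-O8 separation of 1.99 Å in the transition structure.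

The guess of 1.85 Å for C5-O8 was 0.14 Å too short.

On the oxygen side I read a C5-O8 bond order of 0.31 and a C6-O8 bond order of 1.28. I set one more length beside these: C5-O8 measuring 1.35 Å at the end of the path.

What about the charge on the two partners? The substrate has taken up electron density at the transition state, and the phenoxide has given up electron density at the saddle point.

That leaves the carbon-chlorine bond. The computed structure has a C5-Cl2 bond order of 0.96 at the saddle. Two lengths remain to place side by side: C5-Cl2 measuring 1.75 Å at the path's start, and next to it C5-Cl2 measuring 1.76 Å at the saddle.

The guess of 2.10 Å for C5-Cl2 lay 0.34 Å too long. The potential was trained to match ωB97M-V/def2-TZVPD. One shift fitted to DFT on steps of this kind lowered the energy of the saddle point by three tenths of a kcal/mol.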